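We want the bonds that have to be made and broken in `C[N+:1](=[CH2:3])[N-:8]C(=O)c1ccccc1.CS[C:7]#[CH:5]>>CS[C:7]1=[CH:5][CH2:3][N:1](C)[N:8]1C(=O)c1ccccc1`. C3-C5 and N8-C7 are the two new bonds. C3 is the methylene carbon on N1, and C5 is the terminal carbon of the alkyne. N8 bears the benzoyl group and the formal negative charge, and C7 bears the methylthio group. C3-N1, a double bond on the left, drops to a single bond. C5-C7 is a triple bond on the left and a double bond on the right. N1, with its formal positive charge and its methyl group, stays attached to N8, so the atoms N1, C3, C5, C7 and N8 close a five-membered ring.

The step drawn here, read from left to right, is a 1,3-dipolar cycloaddition of an azomethine imine to an alkyne.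

Between the two sides stands one saddle point. It was optimised at B3LYP-D3(BJ)/def2-SVP, as were the minima on both sides, and every other level we name is a single point on those structures. What does each of those levels do to the barrier? How high is the barrier at each of them? And what is the reaction energy at each?

The level here is B3LYP-D3(BJ)/def2-SVP in the gas phase and the kind of energy electronic energy, save where another is named; a barrier is measured from the separated molecules.

We take the shifts first, each counted from the level of the optimisation. Staying on the basis set of the optimisation, from B3LYP-D3(BJ)/def2-SVP to B3LYP/def2-SVP//B3LYP-D3(BJ)/def2-SVP the barrier, counted from the separated molecules, rises by 10.7 kcal/mol; both barriers are in electronic energy in the gas phase. Now we turn to a new basis set, and from B3LYP-D3(BJ)/def2-SVP to B3LYP-D3(BJ)/def2-TZVP//B3LYP-D3(BJ)/def2-SVP the barrier, counted from the separated molecules, rises by 2.8 kcal/mol; both barriers are in electronic energy in the gas phase. On that same basis set we write a new functional on the board, and from B3LYP-D3(BJ)/def2-SVP to PBE0-D3(BJ)/def2-TZVP//B3LYP-D3(BJ)/def2-SVP the barrier, counted from the separated molecules, rises by 1.7 kcal/mol; both barriers are in electronic energy in the gas phase. Still on that basis set, from B3LYP-D3(BJ)/def2-SVP to ωB97M-V/def2-TZVP//B3LYP-D3(BJ)/def2-SVP the barrier, counted from the separated molecules, rises by 7.1 kcal/mol; both barriers are in electronic energy in the gas phase. The remaining level has its own functional and its own basis set, and from B3LYP-D3(BJ)/def2-SVP to M06-2X/6-31G(d)//B3LYP-D3(BJ)/def2-SVP the barrier, counted from the separated molecules, rises by 4.2 kcal/mol; both barriers are in electronic energy in the gas phase.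

Now the barriers themselves, in the same order. Our starting point is a barrier of 3.6 kcal/mol above the separated molecules, in electronic energy at B3LYP-D3(BJ)/def2-SVP in the gas phase. The first single point gives a barrier of 14.3 kcal/mol above the separated molecules, in electronic energy at B3LYP/def2-SVP//B3LYP-D3(BJ)/def2-SVP in the gas phase. The second entry on the board is a barrier of 6.4 kcal/mol above the separated molecules, in electronic energy at B3LYP-D3(BJ)/def2-TZVP//B3LYP-D3(BJ)/def2-SVP in the gas phase. Next we write a barrier of 5.3 kcal/mol above the separated molecules, in electronic energy at PBE0-D3(BJ)/def2-TZVP//B3LYP-D3(BJ)/def2-SVP in the gas phase. The fourth entry is a barrier of 10.7 kcal/mol above the separated molecules, in electronic energy at ωB97M-V/def2-TZVP//B3LYP-D3(BJ)/def2-SVP in the gas phase. The fifth is a barrier of 7.8 kcal/mol above the separated molecules, in electronic energy at M06-2X/6-31G(d)//B3LYP-D3(BJ)/def2-SVP in the gas phase.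

That leaves the two ends of the step, the separated molecules on the left and the ring on the right. The level of the optimisation gives a -59.2 kcal/mol reaction energy between the separate, relaxed molecules of the two sides, in electronic energy at B3LYP-D3(BJ)/def2-SVP in the gas phase. In the same order as before, the next entry is a -49.1 kcal/mol reaction energy between the separate, relaxed molecules of the two sides, in electronic energy at B3LYP/def2-SVP//B3LYP-D3(BJ)/def2-SVP in the gas phase. Then comes a -50.5 kcal/mol reaction energy between the separate, relaxed molecules of the two sides, in electronic energy at B3LYP-D3(BJ)/def2-TZVP//B3LYP-D3(BJ)/def2-SVP in the gas phase. We add a -60.5 kcal/mol reaction energy between the separate, relaxed molecules of the two sides, in electronic energy at PBE0-D3(BJ)/def2-TZVP//B3LYP-D3(BJ)/def2-SVP in the gas phase. The row goes on with a -57.2 kcal/mol reaction energy between the separate, relaxed molecules of the two sides, in electronic energy at ωB97M-V/def2-TZVP//B3LYP-D3(BJ)/def2-SVP in the gas phase. Its final entry is a -61.8 kcal/mol reaction energy between the separate, relaxed molecules of the two sides, in electronic energy at M06-2X/6-31G(d)//B3LYP-D3(BJ)/def2-SVP in the gas phase.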